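`OC[N:3]=[O:9].C[C:4](=O)[OH:5]`

The forecaster thought at once of an insertion, with the nitroso nitrogen N3 pushing into the single bond between the acyl carbon C4 and the hydroxyl oxygen O5. The drawn structures show what has to happen. N3-C4 forms, N3-O5 forms, and C4-O5 breaks, while O9 stays on N3 and is drawn as an oxide oxygen in the product. N3 ends with four neighbours and a formal positive charge: the acetyl carbon, the hydroxymethyl carbon, O9 and O5.

The forecaster pictured a tight arrangement of three atoms with O5 as the bridge. The forecaster reasoned that a bridging oxygen would have to keep partial bonds to two centres at once, and that such a shift should be costly. The forecaster judged the nitroso nitrogen a weak nucleophile and the acid carbon a poor electrophile. The product, with its separated charges, was expected to lie above the starting complex. The forecaster concluded that the barrier should be high. It reasoned that the saddle point would look like the product, with the carbon-oxygen bond mostly gone, and that the nitrogen-oxygen bond would be close to its final length.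

Now the calculation, beginning with names: partner A is `[O:9]=[N:3]CO`, which bears N3 and O9, and partner B is `C[C:4](=O)[OH:5]`, which bears C4 and O5. At the saddle point the reacting atoms N3, C4 and O5 make a ring of three atoms. The geometry comes first. The bond that breaks starts from a C4-O5 distance of 1.33 Å at the reactant end of the path, and the optimised saddle point has a C4-O5 distance of 1.88 Å at the transition state. The forecast of 1.95 Å for C4-O5 is 0.07 Å longer than the calculated value and counts as a hit. The migrating oxygen is then followed to its new neighbour, where the same structure shows an N3-O5 distance of 1.90 Å, against an N3-O5 distance of 1.59 Å at the product end of the path. The nitrogen-oxygen bond is thus further from its final length than the forecaster's reasoning suggested. On this contact, the blind forecast of 1.85 Å for N3-O5 at the transition state is 0.05 Å shorter than the calculated value and counts as a hit. The third side of the ring shows an N3-C4 distance of 1.52 Å, beside an N3-C4 distance of 1.52 Å at the product end of the path.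

How far has each bond come? Lengths alone leave that question open, and a convention is needed: bond orders are Wiberg bond orders in the IAO basis and charges are IAO charges, at B3LYP-D3(BJ)/def2-SVP. By that count, N3-C4 has covered 96% of the way to its product bond order at the transition state. For the bond that breaks, C4-O5 has covered 74% of the way to its product bond order, and for the migrating hydroxyl, N3-O5 has covered 56% of the way to its product bond order. As an overall figure, the three forming and breaking bonds have made 75% of their change in bond order on average. Regarding the place of the saddle point on the path, the blind forecast that the transition state would be late holds: the saddle point is late.

What remains is the cost of reaching this ring. The convention for energies comes before the value: unless something else is named, an energy here is an electronic energy at ωB97M-V/def2-TZVP on geometries from B3LYP-D3(BJ)/def2-SVP in the gas phase, and a barrier is counted from the complex of the two partners. The far end of the path is reached with a reaction energy in electronic energy between the minima at the two ends of the path at ωB97M-V/def2-TZVP//B3LYP-D3(BJ)/def2-SVP in the gas phase that comes to 38.9 kcal/mol. For the climb itself the calculation gives a barrier in electronic energy above the complex of the two partners at ωB97M-V/def2-TZVP//B3LYP-D3(BJ)/def2-SVP in the gas phase that comes to 47.3 kcal/mol. The blind forecast of 45.0 kcal/mol for the barrier in electronic energy above the complex of the two partners at ωB97M-V/def2-TZVP//B3LYP-D3(BJ)/def2-SVP in the gas phase lies 2.3 kcal/mol under the calculated value.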